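`CC(=O)[C:1]#[N+:3][O-:5].COC[C:2]#[C:7]C`

I start with the bonds. C1-C2 forms. O5-C7 forms. Those are the two new bonds, and they tie the two molecules into one ring.

Now the molecules. One is `CC(=O)[C:1]#[N+:3][O-:5]`. C1 carries the acetyl group and is drawn with a triple bond to N3, which bears a positive formal charge. O5 sits on N3 with a negative formal charge. The other molecule is `COC[C:2]#[C:7]C`. C2 carries the methoxymethyl group. C7 carries a methyl group. The two carbons share a triple bond as drawn.

I join them. C1 goes to C2, the carbon with the methoxymethyl group. O5 goes to C7, the carbon with the methyl group. The product is `COC[c:2]1[c:1](C(C)=O)[n:3][o:5][c:7]1C`, a five-membered ring that holds C1, N3, O5, C7 and C2. The acetyl group and the methoxymethyl group end up on neighbouring ring carbons.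

At the transition state the reacting atoms form a ring of five atoms. I accept that and move on.

What is open? How high is the saddle point? And does one number answer that, or does the answer depend on how the energy is evaluated?

I need a convention before I quote anything. Here it is: unless something else is named, an energy here is an electronic energy at ωB97M-V/def2-TZVP on geometries from B3LYP-D3(BJ)/def2-SVP in the gas phase, and a barrier is counted from the complex of the two partners.

With that fixed, the calculation finds a barrier in electronic energy above the complex of the two partners at ωB97M-V/def2-TZVP//B3LYP-D3(BJ)/def2-SVP in the gas phase that comes to 18.3 kcal/mol.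

Next question. What do other levels make of the very same geometries? I set them side by side: keeping the structures of the saddle point and of the minima on both sides as B3LYP-D3(BJ)/def2-SVP gave them, the barrier in electronic energy above the complex of the two partners in the gas phase is 16.0 kcal/mol at B3LYP-D3(BJ)/def2-SVP, 13.4 kcal/mol at B3LYP/6-31G(d), 19.8 kcal/mol at M06-2X/6-311+G(d,p), 18.4 kcal/mol at M06-2X/6-31G(d) and 18.3 kcal/mol at ωB97M-V/def2-TZVP.

I go through the shifts against the geometry's own level, one at a time. To begin, in electronic energy in the gas phase, the change from B3LYP-D3(BJ)/def2-SVP to B3LYP/6-31G(d)//B3LYP-D3(BJ)/def2-SVP lowers the barrier, counted from the complex of the two partners, by 2.6 kcal/mol. Next, in electronic energy in the gas phase, the change from B3LYP-D3(BJ)/def2-SVP to M06-2X/6-31G(d)//B3LYP-D3(BJ)/def2-SVP raises the barrier, counted from the complex of the two partners, by 2.4 kcal/mol. And then, in electronic energy in the gas phase, the change from B3LYP-D3(BJ)/def2-SVP to M06-2X/6-311+G(d,p)//B3LYP-D3(BJ)/def2-SVP raises the barrier, counted from the complex of the two partners, by 3.8 kcal/mol.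

What does a surrounding medium do to this saddle point? I take the four cases one by one. To start, going from the gas phase to a conductor-like polarizable continuum model of toluene at B3LYP-D3(BJ)/def2-SVP, in electronic energy, moves the barrier, counted from the complex of the two partners, by 0.4 kcal/mol, which counts as about the same. Next, going from the gas phase to the SMD (solvation model based on density) continuum model of toluene at B3LYP-D3(BJ)/def2-SVP, in electronic energy, moves the barrier, counted from the complex of the two partners, by 0.5 kcal/mol, which counts as about the same. Then, going from the gas phase to a conductor-like polarizable continuum model of acetonitrile at B3LYP-D3(BJ)/def2-SVP, in electronic energy, moves the barrier, counted from the complex of the two partners, by 0.7 kcal/mol, which counts as about the same. Finally, going from the gas phase to the SMD (solvation model based on density) continuum model of acetonitrile at B3LYP-D3(BJ)/def2-SVP, in electronic energy, moves the barrier, counted from the complex of the two partners, by 0.9 kcal/mol, which counts as about the same.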